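The forecaster's first thought on seeing the structures: a three-nitrogen chain should add across a carbon-carbon double bond and close a ring. I start there too, and I fix the names before anything else. In the calculation, partner A is `N#CC[N:2]=[N+:6]=[N-:9]`, which bears N2, N6 and N9, and partner B is `[CH2:4]=[CH:5][Se]C`, which bears C4 and C5. The whole change, with labels, is `N#CC[N:2]=[N+:6]=[N-:9].C[Se][CH:5]=[CH2:4]>>C[Se][C@H:5]1[N:2](CC#N)[N:6]=[N:9][CH2:4]1`. I read the drawing. N2 carries the cyanomethyl group. C5 carries the methylselanyl group. C4 is the methylene end of the double bond. N2-C5 forms. N9-C4 forms. The product ring has five atoms.

Now the reasoning from the structures alone. The forecaster reasoned that the selenium lone pair pushes electron density toward C4. It reasoned that N9 would be the electrophilic end of the nitrogen chain. The N9-C4 contact was therefore expected to be the tighter one at the saddle point. The forecaster thought that N2-C5 would stay longer, since C5 bears the selenium substituent and N2 bears its own group. On the barrier, the forecaster argued that additions of this kind to a mildly activated double bond should be sluggish. It reasoned that the complex has already paid part of the entropy cost, but that the distortion of both partners would remain to be paid. On the look of the saddle point, the forecaster judged that both new bonds would still be long and both partners only partly distorted, and it concluded that the transition state would be central.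

That is the expectation. I move to the computed geometry and take one bond at a time. The optimised saddle point has N2-C5 at 2.24 Å at the transition state. For this contact, the forecast of 2.40 Å for N2-C5 is 0.16 Å longer than the calculated value. The other new bond comes next, and I find N9-C4 at 2.09 Å. The forecast of 2.10 Å for N9-C4 is 0.01 Å longer than the calculated value and counts as a hit.

Next question: how far have the bonds come? I need a convention here: the charges are IAO charges and the bond orders are of Wiberg's kind, in the IAO basis, at B3LYP-D3(BJ)/def2-SVP. By that measure N2-C5 has made 28% of its change in bond order at the transition state, and N9-C4 has made 39% of its change in bond order. Over the pair, the two forming bonds have made 34% of their change in bond order on average. As to where the saddle point sits on the path, the blind forecast that the transition state would be central does not hold: this is an early transition state.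

What does bending the partners cost? Energies need their own convention: the level is M06-2X/def2-TZVP//B3LYP-D3(BJ)/def2-SVP in the gas phase and the energies are given in free energy (low modes after Grimme, 1 M), unless something else is named; a barrier is counted from the complex of the two partners. Splitting the saddle point into its fragments, I get 22.4 kcal/mol of electronic energy to distort partner A into its transition-state shape at B3LYP-D3(BJ)/def2-SVP in the gas phase. The alkene side takes 7.0 kcal/mol of electronic energy to distort partner B into its transition-state shape at B3LYP-D3(BJ)/def2-SVP in the gas phase. Set against these stands an electronic interaction energy of -19.1 kcal/mol between the two distorted partners at the transition state at B3LYP-D3(BJ)/def2-SVP in the gas phase.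

One question is left: how high is the climb? The calculation finds a 27.7 kcal/mol barrier in free energy (low modes after Grimme, 1 M) above the complex of the two partners at M06-2X/def2-TZVP//B3LYP-D3(BJ)/def2-SVP in the gas phase. Set beside that number, the blind forecast of 26.0 kcal/mol for the barrier in free energy (low modes after Grimme, 1 M) above the complex of the two partners at M06-2X/def2-TZVP//B3LYP-D3(BJ)/def2-SVP in the gas phase lies 1.7 kcal/mol under the calculated value and counts as a hit.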